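`C/[N+:6]([CH2-:5])=[CH:1]/[C:7](C)=O.CC[C:8]#[C:2]C>>CC[C:8]1=[C:2](C)[CH2:5][N:6](C)[C@H:1]1[C:7](C)=O`

`C/[N+:6]([CH2-:5])=[CH:1]/C.CC[C:8]#[C:2]C>>CC[C:8]1=[C:2](C)[CH2:5][N:6](C)[C@@H:1]1C`

Each of the two reactions drawn here, read from left to right, is a 1,3-dipolar cycloaddition of an azomethine ylide to an alkyne.

The acetyl member and the methyl member differ at one place, the group on C1. In the acetyl member this group is an acetyl, joined to C1 through its carbonyl carbon C7; in the methyl member it is a methyl. Everything else in the two ylides is the same. Each has a three-atom chain: C5 is a methylene end with a formal negative charge, N6 carries a methyl group and a formal positive charge, and N6 is double-bonded to C1, which also holds one hydrogen. The partner in both members is one alkyne, with a methyl group on C2 and an ethyl group on C8.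

Two bonds form in each reaction, C1-C8 and C5-C2, and no atom leaves. The changed group therefore stands on an atom that receives a new bond. Each product is a five-membered ring made of C1, N6, C5, C2 and C8. C8-C2, a triple bond in the alkyne, is a double bond in the ring. N6 has single bonds to C1, C5 and its methyl group, and carries no formal charge. C1 is a stereocentre in both products, bearing the acetyl or the methyl group.

The geometries come from B3LYP-D3(BJ)/def2-SVP for both levels; the zero of both barriers is the separated molecules; the numbers compared are electronic energies in the gas phase; at 1.0 kcal/mol or less a gap counts as too close to call.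

The barriers at M06-2X/def2-TZVP are 10.1 kcal/mol for the acetyl member and 5.6 kcal/mol for the methyl member: the two lie 4.5 kcal/mol apart, and the methyl member has the lower barrier.

The acetyl member comes to a barrier of 9.2 kcal/mol at ωB97M-V/def2-TZVP, the methyl member to one of 4.9 kcal/mol: the two lie 4.3 kcal/mol apart, and the methyl member has the lower barrier.

The change from M06-2X/def2-TZVP to ωB97M-V/def2-TZVP moves the acetyl member's barrier by -0.9 kcal/mol and the methyl member's by -0.7 kcal/mol; the gap between the two, counted as the methyl member's barrier less the acetyl member's, changes from -4.5 kcal/mol to -4.3 kcal/mol, by 0.2 kcal/mol.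

Over 178 counted pairs, made of 177 reactions of this class, the sizes of the moves have these medians: 0.8 kcal/mol for a barrier, 0.2 kcal/mol for a gap; for eight of ten gaps the move is 0.3 kcal/mol or less; 111 of the pairs have a gap that is called at M06-2X/def2-TZVP: at ωB97M-V/def2-TZVP the order is kept in 104 of these, turned round in none and too close to call in 7; this pair is among those counted.

If a further pair of this class is in question, the gap at M06-2X/def2-TZVP stands for the gap at ωB97M-V/def2-TZVP, give or take 0.3 kcal/mol in eight cases of ten; a single barrier is another matter: its median move, 0.8 kcal/mol, is at least twice the gap's, 0.2 kcal/mol; these numbers leave aside how near either level comes to the truth.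

This pair's gap moves by 0.2 kcal/mol, within the allowance of 0.3 kcal/mol; the order of the two holds, with the methyl member the lower at M06-2X/def2-TZVP as at ωB97M-V/def2-TZVP.

How often such an estimate holds was counted on some computed cases of the class; for further cases it may hold less often.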